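`[H]/N=C1\O[C:9](C)(C)[CH:4]1[C-:8]=[NH2+:3]`

C9-C8 has to be made and C9-C4 has to be broken in this reaction: `[H]/N=C1\O[C:9](C)(C)[CH:4]1[C-:8]=[NH2+:3]>>[H]/N=C1\O[C:9](C)(C)[C:8]([NH2:3])=[CH:4]1`. What changes in this step is this: a carbon-carbon bond forms, a carbon-carbon bond breaks, a carbon-carbon single bond becomes a double bond and a carbon-nitrogen double bond becomes a single bond; the class of this step holds steps that start from one molecule, taken from a public data set and computed anew, that share one pattern of such changes with it. For the class it counts which bonds change and which of them share an atom, nothing else in the molecule; no member has more than 9 non-hydrogen atoms.

The reactant is a single neutral molecule with a four-membered ring of C4, C9, an oxygen and an unlabelled carbon. That unlabelled carbon carries an exocyclic double bond to a nitrogen with one hydrogen on it. C9 bears two methyl groups and is bonded to the ring oxygen and to C4. C4 bears one hydrogen, is bonded to the unlabelled ring carbon, and carries a side chain of two heavy atoms, C8 and N3. C8 has a formal negative charge and no hydrogen, and its two neighbours are C4 and N3. N3 has a formal positive charge and two hydrogens, and it is double-bonded to C8.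

In the step, C9-C4 breaks and C9-C8 forms. C8-N3 drops to a single bond, and C8-C4 rises to a double bond. The product has a five-membered ring of C9, C8, C4, the unlabelled carbon and the oxygen. C9 now bears C8 in place of C4, C8 bears an amino group made of N3 and its two hydrogens, and C4 bears one hydrogen and the new double bond. No atom of the product carries a formal charge.

The two barriers are taken from the minimum at the reactant end of the path; one level serves throughout, B3LYP-D3(BJ)/def2-SVP, for geometries and harmonic frequencies too; free energies are for an ideal gas at 1 atm, 298.15 K; in this class one molecule passes through the saddle point. To the electronic barrier are added the changes in zero-point energy and thermal enthalpy and the entropy term, which is minus the temperature times the change in entropy. For this step the calculation gives 36.4 kcal/mol in electronic energy and 34.9 kcal/mol in free energy: its correction is -1.5 kcal/mol. 114 steps of the class are counted: their median correction is -1.3 kcal/mol, and four of five run from -2.2 kcal/mol to -0.5 kcal/mol; this step's correction lies inside that range. With only the electronic barrier of a further step in hand: take off 1.3 kcal/mol, keep 0.9 kcal/mol as margin; at least four of five counted steps lay inside. 36.4 kcal/mol less 1.3 kcal/mol leaves 35.1 kcal/mol; computed: 34.9 kcal/mol; the gap, 0.2 kcal/mol, lies inside the margin.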